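`C=[C:2]([O:8]C)/[CH:6]=[CH:3]\N`

I start with what is drawn. C2 carries the methoxy group through O8, and it also carries a terminal methylene group. C3 carries the amino group. C6 stands between C2 and C3 and bears one hydrogen. The chain has two carbon-carbon double bonds, one at the methylene end and C6-C3 at the amino end. Here is the reaction: `C=[C:2]([O:8]C)/[CH:6]=[CH:3]\N>>C=[C:2]=[CH:6][C@@H:3](N)[O:8]C`.

I read the changes off the two sides. O8 leaves C2 and ends on C3. So C3-O8 forms and C2-O8 breaks. That is one bond made and one lost. C6-C3 drops to a single bond. C2-C6 rises to a double bond. C2 ends as the centre of an allene. C3 ends as a saturated carbon bearing the amino group and the methoxy group. The reacting atoms O8, C2, C6 and C3 form a ring of four atoms at the transition state. I commit to that map of the bonds.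

Now I set down the reasoning of a forecaster who worked from the structures alone. The forecaster reasoned that a shift of the methoxy group across a four-membered cyclic arrangement would be intrinsically difficult. It reasoned that the oxygen would have to bridge two carbons with C6 between them. The forecaster expected poor orbital overlap at the bridging point. The forecaster thought the amino group on C3 would help somewhat by pushing electron density into a polar arrangement. The forecaster judged that this help would fall short of making the shift easy.

The forecaster reasoned that the reactant would be comfortable in its conjugation. It reasoned that the product would trade that conjugation for a cumulated allene and a carbon bearing two heteroatoms. The forecaster expected a reaction somewhat uphill. The transition state should then resemble the product and lie late on the path. The forecaster argued that the bridging oxygen could not bond equally to both ends. It expected the C2-O8 break to run ahead of the C3-O8 contact shortening to a bond. The forecaster expected no intermediate. It pictured one concerted stage through one transition state.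

Now I turn to the calculation and follow the path from the reactant end. Barriers are counted from the minimum at the reactant end of the path; unless something else is named they are given in electronic energy, in the gas phase, at B3LYP-D3(BJ)/def2-SVP. The bond orders are of Wiberg's kind, in the IAO basis. I look at O8 and its two carbon neighbours. 1% into the stretch of the path in which the bonds change, the electronic energy at B3LYP-D3(BJ)/def2-SVP in the gas phase stands at 39.1 kcal/mol above the minimum at the reactant end of the path; C3-O8 is 2.36 Å long (bond order 0.04), C2-O8 is 1.49 Å long (0.90).

Next I go to the top of the climb. How high does it stand? The computed summit comes at a barrier of 73.6 kcal/mol in electronic energy above the minimum at the reactant end of the path at B3LYP-D3(BJ)/def2-SVP in the gas phase. Beside it stands a barrier of 74.3 kcal/mol in electronic energy above the minimum at the reactant end of the path at ωB97M-V/def2-TZVP//B3LYP-D3(BJ)/def2-SVP in the gas phase. For the height, the blind forecast of 38.0 kcal/mol for the barrier in electronic energy above the minimum at the reactant end of the path at B3LYP-D3(BJ)/def2-SVP in the gas phase was 35.6 kcal/mol too low.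

Where does this summit lie? The transition state lies at 46% of the stretch of the path in which the bonds change. The blind forecast that the transition state would be late does not hold: judged by how far the bond changes have come, the transition state is central.

Does the path pause anywhere on the way? On the overall course, the forecast that the path would run in one stage holds: along the path the bonds change in one stage.

Do the two carbon-oxygen bonds change together or one after the other? I take each in turn. C2-O8 reaches half of its change at 41% of the stretch of the path in which the bonds change. C3-O8 reaches half of its change at 53% of that stretch. The blind forecast that C2-O8 would change before C3-O8 along the path has the numbers leaning in its favour: they put C2-O8 ahead, though not by enough on every measure for a firm call.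

I commit to that and move on. Past the summit I return to O8 and its two carbon neighbours. 99% into the stretch of the path in which the bonds change, the electronic energy at B3LYP-D3(BJ)/def2-SVP in the gas phase stands at 36.1 kcal/mol above the minimum at the reactant end of the path; C3-O8 is 1.53 Å long (bond order 0.84), C2-O8 is 2.37 Å long (0.02). The point at 99% of that stretch is not the path's end: its energy stands 15.2 kcal/mol above the minimum at the product end of the path. The calculation gives a reaction energy in electronic energy between the minima at the two ends of the path at B3LYP-D3(BJ)/def2-SVP in the gas phase that comes to 20.9 kcal/mol.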